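`COC(=O)[C:5](/[CH:4]=[N:1]/c1ccccc1OC)=[N+:7]=[N-:8]`

What does the barrier of this step come to in two kinds of calculation, and what do I allow for on a next step of its class?

Start with the bonds: the list is N1-N8, C4-C5, N1-C4, C5-N7 and N7-N8, all read from the step as drawn, `COC(=O)[C:5](/[CH:4]=[N:1]/c1ccccc1OC)=[N+:7]=[N-:8]>>COC(=O)[c:5]1[cH:4][n:1](-c2ccccc2OC)[n:8][n:7]1`. As drawn, from left to right, this step is a ring closure of an alpha-diazoimine to a 1,2,3-triazole.

Take N1-N8. It is the one new bond in the drawing, and no bond is drawn as breaking. To place its two atoms, look at the reactant, `COC(=O)[C:5](/[CH:4]=[N:1]/c1ccccc1OC)=[N+:7]=[N-:8]`. N1 is the imine nitrogen, and it bears a benzene ring with a methoxy group on the ring carbon next to the one bonded to N1. C4 is the imine carbon; it bears one hydrogen and is joined to N1 by a double bond and to C5 by a single bond. C5 carries the methyl ester group and is double-bonded to N7. N7 has a formal positive charge and N8, the end of the diazo group, a formal negative charge. The atoms N1, C4, C5, N7 and N8 therefore form an open chain, and N1 and N8 are its two ends.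

Now write the ring of the product with alternating bonds. C4-C5 rises to a double bond, and N1-C4 and C5-N7 each drop to a single bond. N7-N8 still joins the two nitrogens, and the formal charges on N7 and N8 are gone.

What is new in the product, `COC(=O)[c:5]1[cH:4][n:1](-c2ccccc2OC)[n:8][n:7]1`, is a neutral five-membered ring of two carbons and three nitrogens in a row, closed by N1-N8.

Gas phase, electronic energies, barriers from the reactant at its lowest located minimum; the geometries come from B3LYP-D3(BJ)/def2-SVP.

At B3LYP-D3(BJ)/def2-SVP this step's barrier is 5.5 kcal/mol, at B3LYP-D3(BJ)/def2-TZVP 6.6 kcal/mol: a move by +1.1 kcal/mol.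

Among the 65 steps of its class computed alike the median move is +1.0 kcal/mol; between +0.4 kcal/mol and +1.3 kcal/mol lie eight of ten: this step lies inside that span.

In eight of ten or more of these steps the class's median, added to the barrier at B3LYP-D3(BJ)/def2-SVP, gave the barrier at B3LYP-D3(BJ)/def2-TZVP to within 0.6 kcal/mol: on a next step of the class computed alike allow for that much.

For this step the sum is 6.5 kcal/mol and the barrier at B3LYP-D3(BJ)/def2-TZVP 6.6 kcal/mol: 0.1 kcal/mol apart, within the allowance; with nothing added the two barriers lie 1.1 kcal/mol apart; this step is one of the 65 steps counted.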